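`Cl[C:5]#[N+:6][O-:8].C/[CH:2]=[N:4]/C`

A chlorine sits on C5, the carbon end of the nitrile oxide `[O-][N+]#CCl`, and the imine `C/[CH:2]=[N:4]/C` has a methyl group on each of its reacting atoms, C2 and N4, with one hydrogen also on C2. The step as drawn is `Cl[C:5]#[N+:6][O-:8].C/[CH:2]=[N:4]/C>>C[C@@H:2]1[O:8][N:6]=[C:5](Cl)[N:4]1C`. As drawn, from left to right, this step is a 1,3-dipolar cycloaddition of a nitrile oxide to an imine. On the left side, N6 carries a formal plus charge and O8 a formal minus charge. The product `C[C@@H:2]1[O:8][N:6]=[C:5](Cl)[N:4]1C` is a five-membered ring with no formal charges. Two bonds form to make that ring: C5-N4 forms between the nitrile oxide carbon and the imine nitrogen, and O8-C2 forms between the oxygen and the imine carbon. C5-N6 is drawn triple in the nitrile oxide and double in the ring. N4-C2 drops to a single bond. No atom leaves. C2 is a stereocentre in the product, drawn with one definite handedness. Throughout this class two molecules become one; the level is B3LYP-D3(BJ)/def2-SVP in the gas phase, for geometries and harmonic frequencies too; the two reaction energies told here are taken between the separate, relaxed molecules of the two sides, as the product side's energy less the reactant side's. For this step the calculation gives a reaction energy of -50.5 kcal/mol in electronic energy and of -46.2 kcal/mol with zero-point energy: its correction is +4.3 kcal/mol. Every vibration keeps some energy even at absolute zero, its zero-point energy; one molecule made from two has more vibrations than the two had together. Across all classes, over 22,029 computed steps in which two molecules become one (none larger than 28 non-hydrogen atoms), the middle one of the corrections is +4.5 kcal/mol; four in five stay between +3.4 kcal/mol and +5.6 kcal/mol; for a step whose class is not counted, that gives: electronic reaction energy plus 4.5 kcal/mol, margin 1.1 kcal/mol. That margin comes from the classes counted, most of them cycloadditions, and holds less often outside them. Within the class, over 74 counted steps, the correction has its median at +4.1 kcal/mol; +3.5 kcal/mol to +5.0 kcal/mol holds four of five; this step's own correction lies inside that range. With the class known, add 4.1 kcal/mol to a further step's electronic reaction energy to get the one with zero-point energy, with a margin of 0.9 kcal/mol, as far as that range reaches from the median; the two margins come from how far the corrections scatter; the error of the level itself is in neither. On this step the coarser rule gives -46.0 kcal/mol against -46.2 kcal/mol computed: 0.2 kcal/mol apart, inside the coarser rule's margin of 1.1 kcal/mol. With the class known, -50.5 kcal/mol plus 4.1 kcal/mol comes to -46.4 kcal/mol, which leaves 0.2 kcal/mol to the computed -46.2 kcal/mol, inside the class's margin of 0.9 kcal/mol; of the two rules neither lands nearer.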